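Student: How high is the barrier for this step, `C[C@H](c1ccccc1F)[CH:5]=[O+:3][BH-:8](C)C>>C[C@H](c1ccccc1F)[CH2:5][O:3][B:8](C)C`, and what does its transition state look like?

Tutor: The forecaster reasoned that only the hydride had to migrate, since the oxygen was already bound to boron. The step drawn here, read from left to right, is a hydride shift from boron to carbon in the Lewis adduct of a borane and a carbonyl compound.

Read the drawing with me before we go further. On the left, B8 carries H8 and two methyl groups and is bound to O3, with a formal negative charge on boron and a formal positive charge on oxygen. O3 is doubly bonded to C5, and C5 is attached to a carbon that bears a methyl group and an ortho-fluorophenyl ring. On the right, the former H8 sits on C5, O3 is singly bonded to both C5 and B8, and both formal charges are gone. So H8-C5 forms, B8-H8 breaks and C5-O3 drops to a single bond.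

Now let us follow where that first thought led. The forecaster reasoned that coordination to boron would make C5 strongly electrophilic. A hydride on a negatively charged boron should be pushed toward that carbon. The exchange of bonds was expected to be strongly downhill, with the charges cancelled in the product. The forecaster assumed that the geometry of the cyclic arrangement would be the main cost. The forecaster judged that preorganization would pay back part of that cost. The forecaster inferred a barrier from these considerations. The forecaster expected an early transition state, with the boron-hydrogen bond moderately stretched and the new carbon-hydrogen bond still long.

You can now set each of those thoughts beside the calculation, one at a time. We begin with the bond that must break. The path opens with B8-H8 measuring 1.23 Å at the reactant end of the path, and the saddle point has B8-H8 measuring 1.26 Å at the transition state. The forecast of 1.38 Å for B8-H8 was 0.12 Å too long.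

Turn next to the forming bond. Its destination is H8-C5 measuring 1.10 Å at the product end of the path. The saddle point has H8-C5 measuring 1.94 Å at the transition state. On this distance, the forecast of 1.50 Å for H8-C5 was 0.44 Å too short.

The optimised saddle point carries a single imaginary frequency of 290i cm-1. Along that mode, H8-C5 makes up 97% of the stretching of the two forming and breaking bonds in the imaginary mode, and B8-H8 makes up 3% of the stretching of the two forming and breaking bonds in the imaginary mode.

To go beyond distances we need a yardstick for bonds, and here it is: bond orders are Wiberg bond orders in the IAO basis and charges are IAO charges, at B3LYP-D3(BJ)/def2-SVP. The computed structure has H8-C5 with a bond order of 0.10 at the transition state and B8-H8 with a bond order of 0.80. The two bonds at O3 stand as C5-O3 with a bond order of 1.53 and B8-O3 with a bond order of 0.40.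

How far have the two bonds travelled? H8-C5 has covered 10% of the way to its product bond order, and B8-H8 has covered 15% of the way to its product bond order. On average the two forming and breaking bonds stand at 13% of their change in bond order. As for the place of the saddle point along the path, the blind forecast that the transition state would be early holds: the transition state is early. The path runs in two stages through a single transition state, with no minimum between them.

That leaves your first question, the energy. For these numbers, unless something else is named, an energy here is an electronic energy at ωB97M-V/def2-TZVP on geometries from B3LYP-D3(BJ)/def2-SVP in the gas phase, and a barrier is counted from the reactant at its lowest located minimum. The step as a whole comes out at a -47.8 kcal/mol reaction energy in electronic energy between the separate, relaxed molecules of the two sides at ωB97M-V/def2-TZVP//B3LYP-D3(BJ)/def2-SVP in the gas phase. For the climb itself, on the geometries optimised at B3LYP-D3(BJ)/def2-SVP, the saddle point's and those of the minima on both sides, the barrier in electronic energy above the reactant at its lowest located minimum in the gas phase comes to 11.9 kcal/mol at B3LYP-D3(BJ)/def2-SVP, 12.1 kcal/mol at M06-2X/6-31G(d), 10.6 kcal/mol at PBE0-D3(BJ)/def2-SVP, 11.7 kcal/mol at ωB97X-D/6-311+G(d,p) and 11.0 kcal/mol at ωB97M-V/def2-TZVP. The blind forecast of 12.0 kcal/mol for the barrier in electronic energy above the reactant at its lowest located minimum at ωB97M-V/def2-TZVP//B3LYP-D3(BJ)/def2-SVP in the gas phase was 1.0 kcal/mol too high, which counts as a hit.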